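`CC(C)[N-:7]/[N+:5](C)=[N:1]/C.Cl[C:9]#[CH:8]>>CC(C)[N:7]1[N:5](C)[N:1](C)[CH:8]=[C:9]1Cl`

`C/[N:1]=[N+:5](\C)[N-:7]C(=O)C(F)(F)F.Cl[C:9]#[CH:8]>>C[N:1]1[N:5](C)[N:7](C(=O)C(F)(F)F)[C:9](Cl)=[CH:8]1`

Taken from left to right as drawn, the one reaction is a 1,3-dipolar cycloaddition of an azimine to an alkyne and so is the other.

The single change between the two structures is the group on N7: an isopropyl group in the isopropyl member, a trifluoroacetyl group in the trifluoroacetyl member. In the isopropyl member this group is bound to N7 through its central carbon, in the trifluoroacetyl member through its carbonyl carbon. The left-hand side of each reaction holds two molecules. One is the azimine, an open chain of the three nitrogens N1, N5 and N7, with a double bond N1-N5, a positive formal charge on N5 and a negative formal charge on N7. The other is an alkyne of two carbons, with hydrogen on C8 and chlorine on C9. The right-hand side of each reaction holds one molecule, a ring of five atoms, N1, N5, N7, C9 and C8, with no formal charges. It has two bonds that the left-hand side has not, N1-C8 and N7-C9. As drawn, no bond is gone: N1-N5 drops to a single bond, and the triple bond C8-C9 is a double bond on the right-hand side. The changed group stands directly on N7, an atom whose bonds change: on the left-hand side at the charged end of the chain, on the right-hand side on the ring atom between N5 and C9.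

Lower means more negative or less positive, and a lower member is named only where the two differ by more than 1.0 kcal/mol; only the medium changes; the reaction energies stay electronic and at B3LYP-D3(BJ)/def2-SVP; a reaction energy is, for both members, the difference between the separate, relaxed molecules of the two sides, left-hand side subtracted from right-hand side; structures are not part of the comparison: reactants and products are the gas-phase ones in both media. In the gas phase, -62.0 kcal/mol is computed as the reaction energy of the isopropyl member, -65.7 kcal/mol as that of the trifluoroacetyl member: the trifluoroacetyl member is lower in reaction energy by 3.7 kcal/mol. The isopropyl member has a reaction energy of -59.5 kcal/mol in a conductor-like polarizable continuum model of toluene, the trifluoroacetyl member one of -61.1 kcal/mol; the difference comes to 1.6 kcal/mol, and the lower value belongs to the trifluoroacetyl member. The difference, the trifluoroacetyl member's reaction energy less the isopropyl member's, is what a formal exchange would cost or give: the trifluoroacetyl member's reaction forwards together with the isopropyl member's backwards. From the gas phase to the conductor-like model of toluene, +2.5 kcal/mol is the shift of the isopropyl member's reaction energy and +4.6 kcal/mol that of the trifluoroacetyl member's: the difference goes from -3.7 kcal/mol to -1.6 kcal/mol, a change of 2.1 kcal/mol. Within the class (570 counted pairs from 377 reactions), signs aside, the median is 3.7 kcal/mol for a reaction energy's shift and 0.8 kcal/mol for a difference's change, and 1.7 kcal/mol bounds the change in eight pairs out of ten; 447 pairs can be ranked in the gas phase, and in the conductor-like model of toluene the ranking is unchanged in 423, reversed in none and lost, as too close, in 24; this pair is part of that count. For one more pair from the class, the difference in the gas phase serves as the estimate in the conductor-like model of toluene, to within 1.7 kcal/mol eight times out of ten; the lower member stays the lower in 423 of 447 pairs that can be ranked; for a single reaction energy the median shift is 3.7 kcal/mol, two times the difference's 0.8 kcal/mol or more; what is measured is the change of medium, not the error of the continuum model. Held against that rule, this pair's difference changes by 2.1 kcal/mol, outside the rule's 1.7 kcal/mol; and the trifluoroacetyl member keeps the lower reaction energy from the gas phase to the conductor-like model of toluene.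

How often such an estimate holds was counted on some computed cases of the class; for further cases it may hold less often.

On the same geometries the more reliable ωB97M-V/def2-TZVP gives gas-phase reaction energies of -61.4 kcal/mol for the isopropyl member and -63.2 kcal/mol for the trifluoroacetyl member. In toluene, by the same solvent shifts as above, they become -58.9 kcal/mol for the isopropyl member and -58.6 kcal/mol for the trifluoroacetyl member, so there the two reaction energies are too close to rank.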